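Start with the reacting atoms as drawn in `O=[C:9]=[CH:3]Br.c1csc([CH:4]=[O:8])c1>>O=[C:9]1[C@H:3](Br)[C@@H:4](c2cccs2)[O:8]1`. C9 is the central carbon of the ketene `O=[C:9]=[CH:3]Br`: it carries a doubly bonded oxygen and is doubly bonded to C3, and C3 bears one bromine and one hydrogen. C4 is the aldehyde carbon of `[O:8]=[CH:4]c1cccs1`: it carries one hydrogen, the thiophene ring at the position next to sulfur, and the doubly bonded O8. On the way to `O=[C:9]1[O:8][C@H:4](c2cccs2)[C@H:3]1Br`, the new bond C3-C4 forms and the new bond C9-O8 closes. C3-C9 drops to a single bond, and C4-O8 drops to a single bond. The drawn product has a four-membered ring.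

What has to be known before any number is trusted? First, where the structures come from: the saddle point and the minima on both sides were optimised at B3LYP-D3(BJ)/def2-SVP, and every other level is a single point on those geometries. Then three questions stay open. How high is the barrier at each level? What reaction energy does each level give? How far does each barrier stand from the number of the geometry's own level?

For the numbers that come, the level is B3LYP-D3(BJ)/def2-SVP in the gas phase and the energies are given in electronic energy, unless something else is named; a barrier is counted from the separated molecules. The step has to pass a 10.0 kcal/mol barrier in electronic energy above the separated molecules at B3LYP-D3(BJ)/def2-SVP in the gas phase. Is that number tied to its level? A single point on the same structures brings a 14.1 kcal/mol barrier in electronic energy above the separated molecules at B3LYP/6-31G(d)//B3LYP-D3(BJ)/def2-SVP in the gas phase. Another returns a 9.7 kcal/mol barrier in electronic energy above the separated molecules at PBE0-D3(BJ)/def2-TZVP//B3LYP-D3(BJ)/def2-SVP in the gas phase. A third level gives a 17.0 kcal/mol barrier in electronic energy above the separated molecules at M06-2X/def2-TZVP//B3LYP-D3(BJ)/def2-SVP in the gas phase. The fourth comes to a 15.5 kcal/mol barrier in electronic energy above the separated molecules at ωB97X-D/def2-SVP//B3LYP-D3(BJ)/def2-SVP in the gas phase. The fifth has a 17.2 kcal/mol barrier in electronic energy above the separated molecules at ωB97M-V/def2-TZVP//B3LYP-D3(BJ)/def2-SVP in the gas phase.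

And what separates the two sides of the step? The geometry's own level has a reaction energy in electronic energy between the separate, relaxed molecules of the two sides at B3LYP-D3(BJ)/def2-SVP in the gas phase that comes to -30.0 kcal/mol. Beside it stand a reaction energy in electronic energy between the separate, relaxed molecules of the two sides at B3LYP/6-31G(d)//B3LYP-D3(BJ)/def2-SVP in the gas phase that comes to -25.6 kcal/mol and a reaction energy in electronic energy between the separate, relaxed molecules of the two sides at PBE0-D3(BJ)/def2-TZVP//B3LYP-D3(BJ)/def2-SVP in the gas phase that comes to -34.2 kcal/mol. Next come a reaction energy in electronic energy between the separate, relaxed molecules of the two sides at M06-2X/def2-TZVP//B3LYP-D3(BJ)/def2-SVP in the gas phase that comes to -30.0 kcal/mol and a reaction energy in electronic energy between the separate, relaxed molecules of the two sides at ωB97X-D/def2-SVP//B3LYP-D3(BJ)/def2-SVP in the gas phase that comes to -35.0 kcal/mol. The remaining level has a reaction energy in electronic energy between the separate, relaxed molecules of the two sides at ωB97M-V/def2-TZVP//B3LYP-D3(BJ)/def2-SVP in the gas phase that comes to -31.9 kcal/mol.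

That leaves the last question, asked level by level in the same order. To begin, in electronic energy in the gas phase, the change from B3LYP-D3(BJ)/def2-SVP to B3LYP/6-31G(d)//B3LYP-D3(BJ)/def2-SVP raises the barrier, counted from the separated molecules, by 4.1 kcal/mol. Next, in electronic energy in the gas phase, the change from B3LYP-D3(BJ)/def2-SVP to PBE0-D3(BJ)/def2-TZVP//B3LYP-D3(BJ)/def2-SVP moves the barrier, counted from the separated molecules, by 0.3 kcal/mol, which counts as about the same. For the third level, in electronic energy in the gas phase, the change from B3LYP-D3(BJ)/def2-SVP to M06-2X/def2-TZVP//B3LYP-D3(BJ)/def2-SVP raises the barrier, counted from the separated molecules, by 6.9 kcal/mol. For the fourth, in electronic energy in the gas phase, the change from B3LYP-D3(BJ)/def2-SVP to ωB97X-D/def2-SVP//B3LYP-D3(BJ)/def2-SVP raises the barrier, counted from the separated molecules, by 5.5 kcal/mol. And for the fifth, in electronic energy in the gas phase, the change from B3LYP-D3(BJ)/def2-SVP to ωB97M-V/def2-TZVP//B3LYP-D3(BJ)/def2-SVP raises the barrier, counted from the separated molecules, by 7.2 kcal/mol.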